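I start with the bonds in `N#CC[C:4](CC#N)=[O+:9][O-:2].C[NH:6]C>>C[N:6](C)[C:4](CC#N)(CC#N)[O:9][OH:2]`: C4-N6 forms, O2-H6 forms, N6-H6 breaks. As drawn, from left to right, this step is an addition of an N-H bond across a carbonyl oxide. C4-O9 drops to a single bond.

Now I read the atoms. C4 carries two arms, each a methylene bearing a cyano group, and it has a double bond to O9. O9 carries the formal plus charge. O2 carries the formal minus charge. N6 carries two methyl groups and H6. Partner A is `N#CC[C:4](CC#N)=[O+:9][O-:2]`, which bears O2, C4 and O9, and partner B is `C[NH:6]C`, which bears H6 and N6.

So H6 has to travel from N6 to O2, and N6 has to reach C4. That gives me my questions. How long are the three bonds at the saddle point? Has H6 begun to leave N6? Does one new bond come ahead of the other? What does bending each partner cost? How high is the saddle point, and where does the step end?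

I take the geometry. The optimised structure has lengths of 3.12 Å for C4-N6 and 3.03 Å for O2-H6 and 1.02 Å for N6-H6 at the transition state. For reference I set beside it N6-H6 at 1.02 Å at the reactant end of the path. The finished bonds go next to those: C4-N6 at 1.45 Å at the product end of the path and O2-H6 at 0.99 Å.

Lengths alone leave me short of a measure of progress. For that, the charges are IAO charges and the bond orders are of Wiberg's kind, in the IAO basis, at B3LYP-D3(BJ)/def2-SVP. I read C4-N6 with a bond order of 0.01 at the transition state, O2-H6 with a bond order of 0.00 and N6-H6 with a bond order of 0.91. Beside them stands C4-O9 with a bond order of 1.49. On average the three forming and breaking bonds stand at 0% of their change in bond order. At the transition state, C4-N6, O2-H6 and N6-H6 are about equally far along. The transition state is early.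

Next, the orbitals. Which pairing of frontier orbitals has the narrow gap? The gap from the HOMO of partner B to the LUMO of partner A at B3LYP-D3(BJ)/def2-SVP, 2.8 eV, is smaller than the gap from the HOMO of partner A to the LUMO of partner B at B3LYP-D3(BJ)/def2-SVP, 8.9 eV.

I turn to energies. For these, here the level is ωB97X-D/def2-TZVP//B3LYP-D3(BJ)/def2-SVP in the gas phase, energies are told in electronic energy and a barrier is measured from the separated molecules, save where something else is named. What does it cost to bend each partner into shape? The electronic distortion energy of partner A at B3LYP-D3(BJ)/def2-SVP in the gas phase, 0.5 kcal/mol, and that of partner B, 0.2 kcal/mol, are about the same. Against that cost I set an electronic interaction energy of -13.9 kcal/mol between the two distorted partners at the transition state at B3LYP-D3(BJ)/def2-SVP in the gas phase.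

Now the height of the saddle point. The calculation gives a barrier that comes to -9.7 kcal/mol in electronic energy above the separated molecules at ωB97X-D/def2-TZVP//B3LYP-D3(BJ)/def2-SVP in the gas phase. Beside it stands a barrier that comes to 0.9 kcal/mol in electronic energy above the complex of the two partners at ωB97X-D/def2-TZVP//B3LYP-D3(BJ)/def2-SVP in the gas phase. Counted from the separated molecules this barrier is negative: the two first bind to a complex 10.6 kcal/mol below them, and the saddle point still lies below where they started.

One question remains: where does the step end? I end at `CN(C)C(CC#N)(CC#N)OO`, with a reaction energy that comes to -48.0 kcal/mol in electronic energy between the separate, relaxed molecules of the two sides at ωB97X-D/def2-TZVP//B3LYP-D3(BJ)/def2-SVP in the gas phase.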